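On the board we have a six-membered ring that holds an azo group, two methylene groups on one side of it and one on the other, and a quaternary carbon bearing a methyl group and an amino group.

`C[C:9]1([NH2:6])C[N:8]=[N:3][CH2:1][CH2:7]1>>C[C:9]1([CH2:7][NH2:6])C[N:8]1[N:3]=[CH2:1]`

In the product a three-membered ring of two carbons and one nitrogen carries an aminomethyl group, and its nitrogen bears a methylene imine unit. C7-N6 and C9-N8 form; C1-C7 and C9-N6 break.

The Wiberg bond orders (IAO basis, at B3LYP-D3(BJ)/def2-SVP) of the bonds that change, each at the reactant end of the path, at the transition state and at the product end: C7-N6 0.01, 0.65, 1.03; C9-N8 0.01, 0.04, 0.94; C1-C7 1.00, 0.15, 0.00; C9-N6 1.01, 0.85, 0.04; C1-N3 1.00, 1.53, 1.88; N3-N8 1.95, 1.49, 1.11.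

C1-C7 is the bond between the two neighbouring ring methylenes, and C9-N8 is the bond that closes the small ring at the quaternary carbon; the calculation finds that at the transition state C1-C7, which breaks, has gone through 86% of its change in bond order, the most among the bonds that form or break, and C9-N8, which forms, through 3%, the least.

C7-N6 joins the amino nitrogen to the methylene next to the quaternary carbon. C7-N6 makes up 56% of the stretching of the four forming and breaking bonds in the transition state's imaginary mode (539i cm-1): the largest share.

The IAO charges on the labelled atoms, at B3LYP-D3(BJ)/def2-SVP, in e, again at the reactant end of the path, the transition state and the product end: C7 -0.25, -0.11, -0.14; C1 -0.18, -0.38, -0.18; N3 -0.12, -0.13, -0.15; N8 -0.12, -0.35, -0.14; C9 0.15, 0.15, 0.12; N6 -0.54, -0.34, -0.54.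

C1 is the methylene that ends as the terminal carbon of the imine, N8 is the azo nitrogen that ends in the three-membered ring, and N6 is the amino nitrogen on its way from C9 to C7. C1 is more negative at the transition state than at either end of the path: by 0.20 e than at the reactant end, by 0.20 e than at the product end; N8 is more negative at the transition state than at either end of the path: by 0.23 e than at the reactant end, by 0.21 e than at the product end; N6 is more positive at the transition state than at either end of the path: by 0.20 e than at the reactant end, by 0.20 e than at the product end.

Taken together, the labelled atoms bear more charge, whatever its sign, at the transition state than at either end of the path.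

The Wiberg orders of an atom's own changing bonds, summed at the reactant end of the path, then at the transition state, then at the product end: C1 (C1-C7 and C1-N3): 2.00, 1.68, 1.88, with its lowest value at the transition state; N8 (C9-N8 and N3-N8): 1.96, 1.53, 2.05, with its lowest value at the transition state; N6 (C7-N6 and C9-N6): 1.02, 1.50, 1.07, with its highest value at the transition state.

Of every 100 labelled atoms, in the steps computed for this set as this one was, that have two or more changing bonds and are more negative at the transition state than at either end of the path, the sum of these bonds' orders is lowest at the transition state, by 0.10 or more against both ends, in 95, neither lowest nor highest by that much in 5, and highest in 0; C1 is one of the 95 with the lowest sum at the transition state; N8 is one of the 95 with the lowest sum at the transition state.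

For the reacting ring of six atoms at the saddle point, we write down a barrier of 94.8 kcal/mol in electronic energy above the minimum at the reactant end of the path at ωB97M-V/def2-TZVP//B3LYP-D3(BJ)/def2-SVP in the gas phase.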